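One group separates the two structures, `CC1(C)OC=C1C(=O)C(F)(F)F` and `CC1(C)OC=C1c1ccccc1`: the one carries a trifluoroacetyl group, the other a phenyl group. Each molecule is a four-membered ring holding one oxygen, with two methyl groups on one ring carbon. The reaction as drawn for the trifluoroacetyl member is `C[C:7]1(C)[O:6][CH:8]=[C:4]1C(=O)C(F)(F)F>>C[C:7](C)=[C:4](C(=O)C(F)(F)F)[CH:8]=[O:6]`, and for the phenyl member it is `C[C:7]1(C)[O:6][CH:8]=[C:4]1c1ccccc1>>C[C:7](C)=[C:4](c1ccccc1)[CH:8]=[O:6]`. Read off the drawings, O6-C7 breaks, O6-C8 rises to a double bond, C4-C7 rises to a double bond, and C8-C4 drops to a single bond. The ring opens to a chain, with C8 as an aldehyde carbon. The varied group stands on C4. C4 keeps all its neighbours through the step, yet it is bonded to C7, one end of the breaking bond. The change therefore sits next to the bond that goes.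

Three things have to be known before anything can be said about this change. How high is each barrier? What does each saddle point look like? Where does each step end?

Energies are given in electronic energy at ωB97M-V/def2-TZVP//B3LYP-D3(BJ)/def2-SVP in the gas phase, unless something else is named, and a barrier is counted from the reactant at its lowest located minimum. For the barrier, the calculation finds that going from the trifluoroacetyl member to the phenyl member raises the barrier in electronic energy above the reactant at its lowest located minimum at ωB97M-V/def2-TZVP//B3LYP-D3(BJ)/def2-SVP in the gas phase by 5.8 kcal/mol, from 22.4 kcal/mol to 28.2 kcal/mol.

Now the saddle points, and the one bond drawn as breaking. How long is O6-C7 at each of them? In the optimised structures, O6-C7 at the transition state of the trifluoroacetyl member, 2.14 Å, is longer than that bond at the transition state of the phenyl member, 2.08 Å.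

A length alone cannot place a saddle point on the path, and the position of each one has to be asked for separately. Here the bond orders are of Wiberg's kind, in the IAO basis, at B3LYP-D3(BJ)/def2-SVP. As computed, the transition state of the trifluoroacetyl member is late, and the transition state of the phenyl member is central.

What remains of the three questions is the end of each step. For the computed end points, the reaction energy in electronic energy between the reactant and the product, each at its lowest located minimum at ωB97M-V/def2-TZVP//B3LYP-D3(BJ)/def2-SVP in the gas phase for the trifluoroacetyl member, -10.4 kcal/mol, is higher than that for the phenyl member, -16.7 kcal/mol.

One doubt is left: does the comparison of the two barriers depend on the method behind the energies? With the method used for the geometries, the calculation has it that the barrier in electronic energy above the reactant at its lowest located minimum at B3LYP-D3(BJ)/def2-SVP in the gas phase for the phenyl member, 24.5 kcal/mol, is higher than that for the trifluoroacetyl member, 18.9 kcal/mol.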